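Which bonds change in `C[N:1]1[C@H](C#N)[CH2:8]1>>C[NH+:1]1[C@H](C#N)[CH-:8]1`, and how far apart do two kinds of calculation put its barrier?

A hydrogen-nitrogen bond forms and a carbon-hydrogen bond breaks: this step and the other members of its class, steps that start from one molecule, taken from two public data sets and computed anew, share this pattern of bonds. In the steps of one class the same bonds change and the same ones share an atom; the members have at most 9 non-hydrogen atoms.

Take the bonds by their labels: N1-H8 has to be made and C8-H8 has to be broken, and both involve the same hydrogen, H8. The reactant is an aziridine, a three-membered ring of N1, C8 and one further carbon. N1 carries a methyl group as its third substituent and no hydrogen. C8 is a methylene carbon, and H8 is one of its two hydrogens. The further ring carbon is a stereocentre with one hydrogen and the cyano group on it, and it is bonded to both reacting atoms. N1 and C8 are bonded to each other in the ring, so H8 passes between neighbouring atoms. What is new in the product is the N1-H8 bond: N1 now bears the former H8 and a formal positive charge, and C8 bears one hydrogen and a formal negative charge. The molecule as a whole has no net charge.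

Counted from the minimum at the reactant end of the path: electronic energies, gas phase, geometries from B3LYP-D3(BJ)/def2-SVP throughout. At B3LYP/def2-SVP this step's barrier is 70.4 kcal/mol, at B3LYP-D3(BJ)/def2-SVP 70.1 kcal/mol: a move by -0.3 kcal/mol. That move has a median of -0.2 kcal/mol in its class (223 steps computed alike) and runs from -0.6 kcal/mol to +0.2 kcal/mol in eight of ten: this step lies inside that span. The class's median move is small, -0.2 kcal/mol, so it is the allowance that counts; for a next step computed alike expect the barrier at B3LYP-D3(BJ)/def2-SVP within 0.4 kcal/mol of its barrier at B3LYP/def2-SVP plus the class's median: in the class itself that held for eight of ten or more of the steps. This step's own two misses: 0.3 kcal/mol with nothing added, 0.1 kcal/mol with the median added (70.2 kcal/mol against 70.1 kcal/mol); the second is within the allowance. This step belongs to the 223 steps counted.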